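We start with what the drawing gives us: `CC(=O)[C:7]([C:8](C)=[CH2:4])=[N+:1]=[N-:2]>>CC(=O)[C:7]1=[C:8](C)[CH2:4][N:2]=[N:1]1`.

On the left, C7 is the diazo carbon. It carries the acetyl group and is joined to N1, which is joined in turn to N2. N1 bears the formal positive charge and N2 the formal negative charge. The neighbour of C7 is C8, which carries a methyl group and is double-bonded to C4, a methylene end. So the five atoms C4, C8, C7, N1 and N2 stand in an open chain, with C4 at one end and N2 at the other, and the acetyl group and the methyl group sit on the inner carbons C7 and C8.

On the right, C4 and N2 are bonded to each other, so the chain has closed. The right-hand structure holds a five-membered ring. Going round it we meet C7, C8, C4, N2 and N1, and the acetyl group and the methyl group are still on C7 and C8. The formal charges of the left-hand structure are gone.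

C4-N2 is the new bond. C4-C8 and C7-N1 each drop to a single bond, and C8-C7 rises to a double bond. N1 and N2 are joined by a double bond in both drawings.

The step drawn here, read from left to right, is a 1,5-electrocyclisation of a vinyldiazo compound to a 3H-pyrazole.

We fix our terms now: barriers are counted from the minimum at the reactant end of the path; unless something else is named they are given in electronic energy, in the gas phase, at B3LYP-D3(BJ)/def2-SVP. Likewise, the charges are IAO charges and the bond orders are of Wiberg's kind, in the IAO basis.

We look at the distance between C4 and N2, the two ends of the chain. At 1% of the stretch of the path in which the bonds change the electronic energy at B3LYP-D3(BJ)/def2-SVP in the gas phase is 13.4 kcal/mol above the minimum at the reactant end of the path, with C4-N2 at 2.58 Å (bond order 0.10).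

The path has a single stage.

Where does the transition state lie? The transition state lies at 44% of the stretch of the path in which the bonds change.

How high does it stand? The calculation gives a 24.5 kcal/mol barrier in electronic energy above the minimum at the reactant end of the path at B3LYP-D3(BJ)/def2-SVP in the gas phase, and beside it we write a 25.7 kcal/mol barrier in electronic energy above the minimum at the reactant end of the path at ωB97M-V/def2-TZVP//B3LYP-D3(BJ)/def2-SVP in the gas phase.

How far has the bond change come at that point? Judged by how far the bond change has come at the transition state, 41% (under 40% early, over 60% late), the transition state is central; the per cent of the stretch says where it lies on the way, which is another measure.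

Where does C4-N2 reach half of its change? C4-N2 reaches half of its change at 50% of the stretch of the path in which the bonds change.

We return to C4 and N2 once more. At 95% of the stretch of the path in which the bonds change the electronic energy at B3LYP-D3(BJ)/def2-SVP in the gas phase is 0.9 kcal/mol above the minimum at the reactant end of the path, with C4-N2 at 1.62 Å (bond order 0.94).

At 95% of that stretch the path is not yet at its end: the energy there lies 7.3 kcal/mol above the minimum at the product end of the path. The step comes out with a reaction energy of -6.4 kcal/mol in electronic energy between the minima at the two ends of the path at B3LYP-D3(BJ)/def2-SVP in the gas phase.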